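A: Start with the drawing, `[H]/[N:9]=[CH:3]/[O:5][CH2:6]C(N)=O`. C3 carries one hydrogen, a double bond to N9 and a single bond to O5. N9 bears only a hydrogen besides C3. O5 is tied to the methylene carbon C6, and C6 holds a primary amide group that stays as it is.

B: And on the other side, `NC(=O)[CH2:6][NH:9][CH:3]=[O:5]`?

A: There C6 sits on N9. So C6-N9 forms and C6-O5 breaks, in the same step. O5-C3 rises to a double bond. C3-N9 drops to a single bond. The methylene carbon moves from oxygen to nitrogen across C3.

B: Which atoms take part at the saddle point?

A: C6, O5, C3 and N9. At the transition state the reacting atoms form a ring of four atoms.

B: Where do the geometries come from?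

A: The saddle point and the minima on both sides of it were optimised at B3LYP-D3(BJ)/def2-SVP. The two other levels are single points on those structures.

B: Then two things are open. How high is the barrier at the geometry's own level? And what do the other two levels make of it?

A: A convention before any number: unless something else is named, an energy here is an electronic energy at B3LYP-D3(BJ)/def2-SVP in the gas phase, and a barrier is counted from the minimum at the reactant end of the path.

B: Go on.

A: For the migration of C6 the calculation finds a 50.4 kcal/mol barrier in electronic energy above the minimum at the reactant end of the path at B3LYP-D3(BJ)/def2-SVP in the gas phase. Across the step it has a -21.7 kcal/mol reaction energy in electronic energy between the minima at the two ends of the path at B3LYP-D3(BJ)/def2-SVP in the gas phase.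

B: Now the second level, on the same structures.

A: That single point yields a 60.3 kcal/mol barrier in electronic energy above the minimum at the reactant end of the path at M06-2X/def2-TZVP//B3LYP-D3(BJ)/def2-SVP in the gas phase. As for the difference, in electronic energy in the gas phase, the change from B3LYP-D3(BJ)/def2-SVP to M06-2X/def2-TZVP//B3LYP-D3(BJ)/def2-SVP raises the barrier, counted from the minimum at the reactant end of the path, by 9.9 kcal/mol.

B: And its reaction energy?

A: The two ends of the path are separated by a -18.1 kcal/mol reaction energy in electronic energy between the minima at the two ends of the path at M06-2X/def2-TZVP//B3LYP-D3(BJ)/def2-SVP in the gas phase.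

B: The third level remains.

A: Here the step has a 55.5 kcal/mol barrier in electronic energy above the minimum at the reactant end of the path at ωB97M-V/def2-TZVP//B3LYP-D3(BJ)/def2-SVP in the gas phase. Its energy balance is a -18.9 kcal/mol reaction energy in electronic energy between the minima at the two ends of the path at ωB97M-V/def2-TZVP//B3LYP-D3(BJ)/def2-SVP in the gas phase.

B: And the shift against the level of the geometry?

A: Computed on those structures, in electronic energy in the gas phase, the change from B3LYP-D3(BJ)/def2-SVP to ωB97M-V/def2-TZVP//B3LYP-D3(BJ)/def2-SVP raises the barrier, counted from the minimum at the reactant end of the path, by 5.1 kcal/mol.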